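Let us put the two reactions on the board and read them as drawn. Both start from the same three-atom partner, `CC(C)/[CH:9]=[S+:3]/[O-:2]`, with the chain C9, S3, O2 and an isopropyl group on C9. To it we add a terminal alkene, `[CH2:4]=[CH:1]C(F)(F)C(F)(F)F` in one member and `[CH2:4]=[CH:1]C=O` in the other, with C4 as the bare methylene end and C1 as the inner carbon. The one change sits on C1: pentafluoroethyl in one member, formyl in the other. Two bonds form, C9-C1 and O2-C4. The ring that closes has five atoms: C9, S3, O2, C4 and C1. The varied group stands directly on an atom that gains a bond.

What should that group do? The forecaster reasoned that a formyl group would be conjugated with the double bond and would lower its acceptor orbital strongly. It also thought the formyl group would polarize the two alkene carbons in the direction the new bonds need. The forecaster argued that a pentafluoroethyl group would pull through its single bonds alone and would lower that orbital less. It expected the pentafluoroethyl group to take up room at C1 and to stretch the forming bond to C9. The forecaster concluded that the formyl member would have the lower barrier, and it guessed a size for the gap.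

What follows is electronic energy at ωB97M-V/def2-TZVP on geometries from B3LYP-D3(BJ)/def2-SVP in the gas phase wherever nothing else is named, with each barrier counted from the separated molecules. The blind forecast that the formyl member would have the lower barrier holds: the barrier in electronic energy above the separated molecules at ωB97M-V/def2-TZVP//B3LYP-D3(BJ)/def2-SVP in the gas phase for the formyl member, 16.1 kcal/mol, is lower than that for the pentafluoroethyl member, 18.5 kcal/mol. Next, the margin. The blind forecast of 3.5 kcal/mol for the gap by which the formyl member would lie below the other, both barriers taken in electronic energy above the separated molecules at ωB97M-V/def2-TZVP//B3LYP-D3(BJ)/def2-SVP in the gas phase, came out 1.1 kcal/mol too large, which counts as a hit. Read from one member to the other, the barrier in electronic energy above the separated molecules at ωB97M-V/def2-TZVP//B3LYP-D3(BJ)/def2-SVP in the gas phase of the pentafluoroethyl member lies 2.4 kcal/mol above that of the formyl member.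

Now we look at each transition state, taking the bonds one at a time. By bond order is meant the Wiberg bond order in the IAO basis, at B3LYP-D3(BJ)/def2-SVP. Our question goes to C9-C1, the new bond at the carbon that carries the varied group, and to the mean of the two forming bonds. The two members are about the same in the mean share of their change in bond order that the two forming bonds have made and the share of its change in bond order that C9-C1 has made, all at the transition state. How far along the path do we stand in each member? The transition state is early in both members. O2-C4 closes the ring at the methylene end, next to C1. Along this bond, O2-C4 has covered 45% of the way to its product bond order at the transition state of the formyl member, while O2-C4 has covered 40% of the way to its product bond order at the transition state of the pentafluoroethyl member. How evenly do the two new bonds run in each member? The synchronicity at the transition state of the formyl member, 0.81, is smaller than that at the transition state of the pentafluoroethyl member, 0.93.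

We follow the step to its end, the closed rings `CC(C)[C@H]1SOC[C@@H]1C(F)(F)C(F)(F)F` and `CC(C)[C@H]1SOC[C@@H]1C=O`. The reaction energy in electronic energy between the separate, relaxed molecules of the two sides at ωB97M-V/def2-TZVP//B3LYP-D3(BJ)/def2-SVP in the gas phase for the pentafluoroethyl member, -37.2 kcal/mol, is lower than that for the formyl member, -32.5 kcal/mol. We finish on the method that supplied the geometries, where the barrier in electronic energy above the separated molecules at B3LYP-D3(BJ)/def2-SVP in the gas phase for the formyl member, 4.2 kcal/mol, is lower than that for the pentafluoroethyl member, 5.9 kcal/mol.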